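`N#C[C:7]#[N+:5][O-:4].CC1(C)CC(C)(C)[C:8]1=[S:3]`

Of the two new bonds in this step, does C7-S3 or O4-C8 get going first, or do they keep pace?

The step as drawn: `N#C[C:7]#[N+:5][O-:4].CC1(C)CC(C)(C)[C:8]1=[S:3]>>CC1(C)CC(C)(C)[C:8]12[O:4][N:5]=[C:7](C#N)[S:3]2`.

The step drawn here, read from left to right, is a 1,3-dipolar cycloaddition of a nitrile oxide to a thiocarbonyl group.

Partner A is `N#C[C:7]#[N+:5][O-:4]`, which bears O4, N5 and C7, and partner B is `CC1(C)CC(C)(C)[C:8]1=[S:3]`, which bears S3 and C8.

Reading the drawing: partner A is a chain of C7, N5 and O4, with a cyano group on C7, a formal positive charge on N5 and a formal negative charge on O4. Partner B is a ring of four carbons. C8 is the ring carbon carrying the sulfur, and each of its two ring neighbours bears two methyl groups. C7-S3 and O4-C8 are the two bonds that form, and they close a new ring of five atoms: C8, O4, N5, C7 and S3. C8 then belongs to both rings. S3-C8 drops to a single bond, and C7-N5 is drawn triple on the left and double on the right. Nothing breaks as drawn.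

So the open questions for later me: how far apart are the reacting atoms at the top of the path, how far has each bond come, and which partner hands over electrons? What does each partner pay to get into shape, and how high is the climb?

By bond order is meant the Wiberg bond order in the IAO basis, by charge the IAO charge, at B3LYP-D3(BJ)/def2-SVP.

The transition state holds the reacting atoms in a ring of five atoms. The optimised structure has 2.31 Å for C7-S3 and 2.69 Å for O4-C8 at the transition state. For scale, the calculation has a C7-S3 distance of 1.77 Å at the product end of the path and an O4-C8 distance of 1.44 Å.

How far has each bond come? C7-S3 stands at 33% of its change in bond order at the transition state, and O4-C8 stands at 16% of its change in bond order. Along the path C7-S3 changes before O4-C8. For the bonds already present, the saddle point has a bond order of 1.97 for C7-N5 at the transition state, a bond order of 1.63 for S3-C8 and a bond order of 1.45 for N5-O4.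

Which atoms carry the motion across the top? The saddle point has a single imaginary frequency of 298i cm-1. In that mode, C7-S3 makes up 71% of the stretching of the two forming bonds in the imaginary mode.

Where does this point lie on the path? The saddle point is early, and the path runs in one stage.

Which partner gives electrons? Partner B has given up 0.15 e of charge at the transition state, and partner A has taken up 0.15 e of charge at the transition state. At the sulfur, the calculation has S3 with a charge of -0.09 e at the reactant end of the path and S3 with a charge of 0.03 e at the transition state.

Now the energies. Unless something else is named, an energy here is an enthalpy at M06-2X/def2-TZVP on geometries from B3LYP-D3(BJ)/def2-SVP in the gas phase and a barrier is counted from the separated molecules.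

How high is the climb? The calculation gives a barrier of 11.9 kcal/mol at M06-2X/def2-TZVP//B3LYP-D3(BJ)/def2-SVP in the gas phase, in enthalpy, above the separated molecules.

What does each partner pay, and what comes back from their contact? The 17.4 kcal/mol of electronic energy to distort partner A, the 3.2 kcal/mol of electronic energy to distort partner B and the electronic interaction energy of -15.1 kcal/mol between them add up to the barrier of 5.5 kcal/mol in electronic energy above the separated molecules at B3LYP-D3(BJ)/def2-SVP in the gas phase.

Where does the step end? The product side comes with a -41.2 kcal/mol reaction energy at M06-2X/def2-TZVP//B3LYP-D3(BJ)/def2-SVP in the gas phase, in enthalpy, between the separate, relaxed molecules of the two sides.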